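Let us begin at the reactant end of the path, before any bond has started to change, and take the whole step as drawn: `C[C:1]1=[C:11](C=O)[C@H:3]2[C:8](=O)[O:10][C@@H:6]1[C:7](C(F)(F)F)=[CH:2]2>>O=[C:8]=[O:10].C[c:1]1[cH:6][c:7](C(F)(F)F)[cH:2][cH:3][c:11]1C=O`.

The step drawn here, read from left to right, is a retro-Diels-Alder loss of carbon dioxide from the bicyclic adduct of a 2-pyrone and an alkyne.

What do you have in front of you? On the left stands one molecule, `C[C:1]1=[C:11](C=O)[C@H:3]2[C:8](=O)[O:10][C@@H:6]1[C:7](C(F)(F)F)=[CH:2]2`, and you read it from its two bridgehead carbons, C3 and C6. Each carries one hydrogen, and three bridges of two atoms run between them. The first bridge is C11 and C1, joined by the double bond C11-C1. The second is C2 and C7, joined by the double bond C2-C7. The third is the ester bridge: C8, which carries a doubly bonded oxygen, and the ring oxygen O10. Follow the two carbon bridges around and you have a six-membered carbon ring, C3, C11, C1, C6, C7, C2.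

Which groups stand at the reacting atoms? C3 and C6 bear no substituent beyond their hydrogens, so look one atom further out. Next to C3 stands C11, which carries the formyl group, and C2, which carries a hydrogen. Next to C6 stands C1, which carries the methyl group, and C7, which carries the trifluoromethyl group. The breaking bonds therefore have the formyl group on one flank of C3, and the methyl and trifluoromethyl groups on the two flanks of C6.

Which bonds must go? Compare the two sides and you find two: C3-C8 breaks and C6-O10 breaks. The drawing shows no new bond between atoms that were apart. What happens to the ester bridge? It departs as a unit, `O=[C:8]=[O:10]`, and O10-C8 rises to a double bond. And what remains? The six carbons of the ring stay joined and make up the benzene ring of `C[c:1]1[cH:6][c:7](C(F)(F)F)[cH:2][cH:3][c:11]1C=O`, with the formyl group on C11, the methyl group on C1 and the trifluoromethyl group on C7, while C2, C3 and C6 each keep their hydrogen.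

At B3LYP-D3(BJ)/def2-SVP in the gas phase: electronic energies, counted from the minimum at the reactant end of the path; a bond's progress is the share made of its change in Wiberg bond order between the path's two ends.

17.9 kcal/mol is the barrier, -50.0 kcal/mol the reaction energy.

At the saddle point C3-C8 measures 1.77 Å (bond order 0.62) and C6-O10 measures 1.92 Å (bond order 0.45).

The 372 steps of its class, computed alike, have a median of 39% for how far the two breaking bonds have come at the saddle point, and eight of ten lie between 36% and 41%; here it is 41% on the mean: this step lies at the upper edge of that span, within a point of its end.

These steps split at their median reaction energy, -53.4 kcal/mol: the more downhill half has its saddle points at a median of 39%, the other half at 39%: within a point of each other: in this class the two halves do not part; this step is of the less downhill half.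

Beside two other classes computed alike, from the most downhill on, each with its median reaction energy and the median of how far the bonds have come at its saddle points: this step's class, 372 steps: -53.4 kcal/mol, 39%; a 4 pi electrocyclic ring closure of a pentadienyl cation, 185 steps: -20.9 kcal/mol, 29%; a cheletropic loss of sulfur dioxide from a 2,7-dihydrothiepine 1,1-dioxide to a hexa-1,3,5-triene whose middle double bond is cis along the chain, 106 steps: +12.3 kcal/mol, 64%.

Over the steps of this step's class the bond in C3-C8's place is the further along at the saddle point in 0 of every 100, the one in C6-O10's place in 83; in 17 the two are level or no call can be made; in this step C6-O10 is the further along.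

On a next step of this step's class allow for 3 points to either side of the class's median: eight of ten or more of its steps lie within that. At the more reliable ωB97M-V/def2-TZVP the median reaction energy for the cheletropic loss of sulfur dioxide from a 2,7-dihydrothiepine 1,1-dioxide to a hexa-1,3,5-triene whose middle double bond is cis along the chain would be about +22 kcal/mol in place of +12.3 kcal/mol.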